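`CCOC(=O)[C:4]#[N+:5][O-:9].CO[C:7]#[CH:8]`

Which bonds have to be made and which broken among C4, N5, O9, C7 and C8 in `CCOC(=O)[C:4]#[N+:5][O-:9].CO[C:7]#[CH:8]>>CCOC(=O)[c:4]1[n:5][o:9][cH:8][c:7]1OC`?

As drawn, from left to right, this step is a 1,3-dipolar cycloaddition of a nitrile oxide to an alkyne.

Two bonds form: C4-C7 and O9-C8. No bond breaks outright as drawn. C4-N5 is a triple bond on the left side and a ring bond on the right, and so is C7-C8.

What are the molecules on the two sides? The left side holds two of them. `CCOC(=O)[C:4]#[N+:5][O-:9]` is the nitrile oxide, with C4, N5 and O9 in a row, a plus charge drawn on N5 and a minus charge on O9. `[CH:8]#[C:7]OC` is the alkyne, and C7 and C8 are its two triple-bonded carbons. The right side holds one molecule, `CCOC(=O)[c:4]1[n:5][o:9][cH:8][c:7]1OC`, an isoxazole. Its ring of five atoms runs C4, N5, O9, C8, C7 and bears neither formal charge.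

What sits at the reacting atoms? The ethyl ester group stands on C4 and the methoxy group on C7, the two carbons that C4-C7 joins. The one hydrogen of the alkyne stands on C8, the carbon that O9 takes up.

Energies, geometries and harmonic frequencies alike come from B3LYP-D3(BJ)/def2-SVP, gas phase; a reaction energy here is the product side's energy less the reactant side's, taken between the separate, relaxed molecules of the two sides; throughout this class two molecules become one; 298.15 K, every species an ideal gas at 1 atm. The electronic reaction energy of this step, -84.7 kcal/mol, becomes -66.4 kcal/mol in free energy: the correction amounts to +18.3 kcal/mol. +15.1 kcal/mol is the entropy term by itself: two freely moving molecules have become one, which trades translation and rotation for vibration; the rest of the correction, +3.2 kcal/mol, is zero-point energy and thermal enthalpy.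

Whatever the class, over 22,021 computed steps in which two molecules become one, the largest with 28 non-hydrogen atoms, the corrections have their median at +18.1 kcal/mol; +16.1 kcal/mol to +19.7 kcal/mol holds four in five; without a class to go by, the estimate is the electronic reaction energy plus 18.1 kcal/mol, give or take 2.0 kcal/mol. The margin is too narrow for some kinds of joining, though, whose correction is only about 15 kcal/mol. Among 231 counted steps of this class the median correction is +18.6 kcal/mol; +17.1 kcal/mol to +20.4 kcal/mol holds four in five; this step lies inside that range. On a further step of the class the estimate of the reaction energy in free energy is its electronic reaction energy plus 18.6 kcal/mol, give or take 1.8 kcal/mol (how far that range reaches from its median); such a margin covers the correction alone and says nothing of how accurate either reaction energy is.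

On this step, by the count of molecules alone, -84.7 kcal/mol plus 18.1 kcal/mol gives -66.6 kcal/mol, 0.2 kcal/mol from the computed -66.4 kcal/mol: inside the count's margin of 2.0 kcal/mol. By the class's median, -84.7 kcal/mol plus 18.6 kcal/mol, the estimate for this step is -66.1 kcal/mol: a gap of 0.3 kcal/mol to the computed -66.4 kcal/mol, inside the class's margin of 1.8 kcal/mol; of the two the rule by the count of molecules lands nearer.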